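In `CO[C@H:5]1[C:8](=O)[CH:7]=[C:9]1OC(C)=O>>CO/[CH:5]=[C:9](/OC(C)=O)[CH:7]=[C:8]=O` the bond to be broken is C8-C5, and no pair of atoms that starts unbonded ends up bonded. The other three changes are changes of order on the same carbon skeleton: C8-C7 rises to a double bond, C9-C5 rises to a double bond, and C7-C9 drops to a single bond. The four-membered ring of the left-hand structure, made up of C5, C8, C7 and C9, is thereby opened, and a chain of four carbons remains. C5 keeps its methoxy group and C9 its acetoxy group, and the oxygen on C8 stays doubly bonded to that carbon. As drawn, from left to right, this step is an electrocyclic ring opening of a cyclobutenone to a vinylketene.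

The structures leave the energies open. How high does the saddle point stand above the reactant, what sign does the reaction energy take, and how far do these values differ from one level of theory to the next? The saddle point and the minima on both sides were optimised at B3LYP-D3(BJ)/def2-SVP, and each other level below is a single point on those geometries. What follows is electronic energy at B3LYP-D3(BJ)/def2-SVP in the gas phase wherever nothing else is named, with each barrier counted from the reactant at its lowest located minimum. Opening the ring at the geometry's own level requires a barrier of 30.2 kcal/mol in electronic energy above the reactant at its lowest located minimum at B3LYP-D3(BJ)/def2-SVP in the gas phase. Between the two sides of the step the calculation finds a reaction energy in electronic energy between the separate, relaxed molecules of the two sides at B3LYP-D3(BJ)/def2-SVP in the gas phase that comes to -3.2 kcal/mol.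

A change of basis set comes next, and the ring opening then has a barrier of 29.4 kcal/mol in electronic energy above the reactant at its lowest located minimum at B3LYP-D3(BJ)/def2-TZVP//B3LYP-D3(BJ)/def2-SVP in the gas phase. Going from B3LYP-D3(BJ)/def2-SVP to B3LYP-D3(BJ)/def2-TZVP//B3LYP-D3(BJ)/def2-SVP, in electronic energy in the gas phase, moves the barrier, counted from the reactant at its lowest located minimum, by 0.8 kcal/mol, which counts as about the same. The two sides of the step now stand at a reaction energy in electronic energy between the separate, relaxed molecules of the two sides at B3LYP-D3(BJ)/def2-TZVP//B3LYP-D3(BJ)/def2-SVP in the gas phase that comes to -3.1 kcal/mol.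

Another functional follows, and for the breaking of C8-C5 it yields a barrier of 32.7 kcal/mol in electronic energy above the reactant at its lowest located minimum at PBE0-D3(BJ)/def2-TZVP//B3LYP-D3(BJ)/def2-SVP in the gas phase. Going from B3LYP-D3(BJ)/def2-SVP to PBE0-D3(BJ)/def2-TZVP//B3LYP-D3(BJ)/def2-SVP, in electronic energy in the gas phase, raises the barrier, counted from the reactant at its lowest located minimum, by 2.5 kcal/mol. For the overall change from ring to chain, this single point yields a reaction energy in electronic energy between the separate, relaxed molecules of the two sides at PBE0-D3(BJ)/def2-TZVP//B3LYP-D3(BJ)/def2-SVP in the gas phase that comes to 2.5 kcal/mol.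

The last functional in the series assigns the ring opening a barrier of 34.8 kcal/mol in electronic energy above the reactant at its lowest located minimum at ωB97M-V/def2-TZVP//B3LYP-D3(BJ)/def2-SVP in the gas phase. Going from B3LYP-D3(BJ)/def2-SVP to ωB97M-V/def2-TZVP//B3LYP-D3(BJ)/def2-SVP, in electronic energy in the gas phase, raises the barrier, counted from the reactant at its lowest located minimum, by 4.5 kcal/mol. The overall change from ring to chain has, in this last single point, a reaction energy in electronic energy between the separate, relaxed molecules of the two sides at ωB97M-V/def2-TZVP//B3LYP-D3(BJ)/def2-SVP in the gas phase that comes to 1.7 kcal/mol.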